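Both reactions join a nitrile sulfide to the same alkene, `CCO[CH:6]=[C:9](C)C`, in which C6 bears an ethoxy group and C9 bears two methyl groups. In `FC(F)[C:4]#[N+:8][S-:2]` the carbon C4 bears a difluoromethyl group, and in `C[C:4]#[N+:8][S-:2]` the same carbon bears a methyl group. C4 is bonded to N8, and N8 is bonded to S2. The one change sits directly on an atom that gains a bond. Two bonds form, C4-C9 and S2-C6, and C9-C6 drops to a single bond while C4-N8 drops to a double bond. Each product, `CCO[C@@H]1SN=C(C(F)F)C1(C)C` or `CCO[C@@H]1SN=C(C)C1(C)C`, holds a five-membered ring of sulfur, nitrogen and three carbons.

The forecaster reasoned that the ethoxy oxygen would push electron density through the double bond onto C9. It expected the filled orbital of the alkene to donate into the empty orbital of the dipole. The forecaster thought that the barrier would depend on how low that accepting orbital lay and how electrophilic C4 was. It argued that the two fluorines would pull density from C4 and lower the accepting orbital. It expected a methyl group to donate weakly into the dipole and raise that orbital. The forecaster concluded that the difluoromethyl member would have the lower barrier and named a size for the gap.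

Energies are given in electronic energy at ωB97M-V/def2-TZVP//B3LYP-D3(BJ)/def2-SVP in the gas phase, unless something else is named, and a barrier is counted from the separated molecules. The blind forecast that the difluoromethyl member would have the lower barrier holds: the barrier in electronic energy above the separated molecules at ωB97M-V/def2-TZVP//B3LYP-D3(BJ)/def2-SVP in the gas phase for the methyl member, 11.2 kcal/mol, is higher than that for the difluoromethyl member, 5.3 kcal/mol. As for the margin, the blind forecast of 2.5 kcal/mol for the gap by which the difluoromethyl member would lie below the other, both barriers taken in electronic energy above the separated molecules at ωB97M-V/def2-TZVP//B3LYP-D3(BJ)/def2-SVP in the gas phase, came out 3.4 kcal/mol too small. Set side by side, the barrier in electronic energy above the separated molecules at ωB97M-V/def2-TZVP//B3LYP-D3(BJ)/def2-SVP in the gas phase of the methyl member lies 5.9 kcal/mol above that of the difluoromethyl member. The barrier in electronic energy above the separated molecules at B3LYP-D3(BJ)/def2-SVP in the gas phase for the difluoromethyl member, -2.2 kcal/mol, is lower than that for the methyl member, 5.3 kcal/mol.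

The two transition states come next, and the bond orders are of Wiberg's kind, in the IAO basis and the charges are IAO charges, at B3LYP-D3(BJ)/def2-SVP. The transition state is early in both members. The group stands on C4, and the bond to ask about next is C4-C9. The calculation has C4-C9 at the transition state of the difluoromethyl member, 2.24 Å, is longer than that bond at the transition state of the methyl member, 2.19 Å. The atom carrying the group is the next place to look, and there the charge on C4 at the transition state of the methyl member, 0.12 e, is more positive than that at the transition state of the difluoromethyl member, 0.04 e. At the sulfur end of the dipole, the charge on S2 at the transition state of the methyl member, -0.11 e, is more negative than that at the transition state of the difluoromethyl member, -0.07 e. On the alkene side, the two members are about the same in the charge on C9 and the charge on C6, all at the transition state. The step ends at the product, and the reaction energy in electronic energy between the separate, relaxed molecules of the two sides at ωB97M-V/def2-TZVP//B3LYP-D3(BJ)/def2-SVP in the gas phase for the methyl member, -50.2 kcal/mol, is higher than that for the difluoromethyl member, -59.6 kcal/mol.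

The remaining question concerns the place where the ring closes, between S2 and C6. In the optimised structures, S2-C6 at the transition state of the difluoromethyl member, 3.15 Å, is longer than that bond at the transition state of the methyl member, 2.94 Å. How does the S2-C6 distance at the transition state go with the barrier in this pair?

In this pair the lower barrier in electronic energy above the separated molecules at ωB97M-V/def2-TZVP//B3LYP-D3(BJ)/def2-SVP in the gas phase goes with the longer S2-C6 distance at the transition state.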